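`CO[c:4]1o[cH:8][cH:9][cH:7]1.C/[CH:6]=[CH:2]/C=O>>CO[C@:4]12O[C@H:8]([CH:9]=[CH:7]1)[C@H:2](C=O)[C@H:6]2C`

`CC[c:4]1o[cH:8][cH:9][cH:7]1.C/[CH:6]=[CH:2]/C=O>>CC[C@@:4]12O[C@@H:8]([CH:9]=[CH:7]1)[C@@H:2](C=O)[C@@H:6]2C`

As drawn, from left to right, either reaction is a Diels-Alder reaction.

One group is all that separates the two drawings: the methoxy member has a methoxy group on C4 of its furan ring, and the ethyl member has an ethyl group on that same carbon. The methoxy group is bound to C4 through its oxygen, the ethyl group through its methylene carbon. The partner in both reactions is crotonaldehyde, drawn trans, with a methyl group on C6, a formyl group on C2 and the double bond C6-C2 between them. The furan supplies the diene, the carbon chain C4, C7, C9, C8, and its ring oxygen links C4 and C8. Two bonds form in both members, C4-C6 and C8-C2, and none breaks outright. C4-C7 drops to a single bond, C9-C8 drops to a single bond, C6-C2 drops to a single bond, and C7-C9 rises to a double bond. The changed group therefore stands directly on a reacting atom, one that gains a bond. Each product is an oxygen-bridged bicycle: a six-membered carbon ring of C4, C7, C9, C8, C2 and C6, with the oxygen spanning C4 and C8. The methyl group stays on C6 and the formyl group on C2.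

Which barrier is the lower is said only for gaps over 1.0 kcal/mol; for either member a barrier is the height above the separated molecules; the numbers compared are barriers at B3LYP-D3(BJ)/def2-SVP in the gas phase; the geometries come from B3LYP-D3(BJ)/def2-SVP for both kinds of energy, the harmonic frequencies from the same level; 298.15 K and 1 atm, ideal gas, are the conditions of the free energies; from two separated molecules a barrier in free energy also counts the free motion that is lost when the two move as one at the saddle point, which the electronic energy leaves out. The members are compared by their endo transition states, and the exo ones are left out.

In electronic energy the barrier is 17.3 kcal/mol for the methoxy member and 17.6 kcal/mol for the ethyl member; the gap, 0.3 kcal/mol, is too close to call.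

The methoxy member comes to a barrier of 31.9 kcal/mol in free energy, the ethyl member to one of 33.0 kcal/mol: the two lie 1.1 kcal/mol apart, and the methoxy member has the lower barrier.

Between electronic energy and free energy the two barriers move by +14.6 kcal/mol (the methoxy member) and +15.4 kcal/mol (the ethyl member): the gap (the ethyl member's barrier less the methoxy member's) goes from +0.3 kcal/mol to +1.1 kcal/mol and so moves by 0.8 kcal/mol.

Among 3,505 counted pairs that 3,749 reactions of the class form, a single barrier moves by a median of 15.0 kcal/mol, the gap of a pair by a median of 0.3 kcal/mol, signs left aside; eight of ten gaps keep within 0.7 kcal/mol; of the 2,051 pairs whose gap is called in electronic energy, the order is kept in free energy by 1,832, turned round by 1 and too close to call for 218; this pair is one of those counted.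

As for a further pair of this class, take the gap in electronic energy as the estimate of the gap in free energy, usually to within 0.7 kcal/mol; the barriers themselves move at least twice as far: 15.0 kcal/mol in the median against 0.3 kcal/mol; what is counted is how the change of the kind of energy carries through a pair, not the error of the harmonic treatment.

Here the gap moves by 0.8 kcal/mol and so lies beyond the 0.7 kcal/mol that eight of ten keep; in electronic energy the two are too close to call; in free energy the methoxy member has the lower barrier.

How often such an estimate holds was counted on some computed cases of the class; for further cases it may hold less often.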